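`COC(=O)[N:3]=[N+:5]=[N-:9].C1CC([CH:1]=[CH2:6])C1>>COC(=O)[N:3]1[N:5]=[N:9][C@H:1](C2CCC2)[CH2:6]1`

`COC(=O)[N:3]=[N+:5]=[N-:9].O=C[CH:1]=[CH2:6]>>COC(=O)[N:3]1[N:5]=[N:9][C@@H:1](C=O)[CH2:6]1`

One class holds both reactions shown: taken from left to right as drawn, either one is a 1,3-dipolar cycloaddition of an azide to an alkene.

One group is exchanged between the two reactions: the cyclobutyl member has a cyclobutyl ring on C1, and the formyl member has a formyl group on that atom. On the left-hand side of each reaction stand two molecules. One is methoxycarbonyl azide, with the nitrogen chain N3, N5, N9, the methoxycarbonyl group on N3, a positive formal charge on N5 and a negative one on N9. The other is the alkene, in which C1 is double-bonded to the methylene end C6. On the right-hand side stands one molecule, built on a five-membered ring of N3, N5, N9, C1 and C6. The description of the bonds is the same for both members. Two new bonds are present on the right: N3-C6 forms, and N9-C1 forms. N3-N5 drops to a single bond, and C6-C1 drops to a single bond. The formal charges on N5 and N9 are gone. The exchanged group sits directly on an atom whose bonds change, on both sides of each reaction. On the left, C1 is an alkene carbon; on the right, C1 is a ring carbon bonded to N9 and C6. C6 bears no group, and N3 lies two bonds from C1 by way of C6.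

The reaction energies compared are electronic ones, from the single level B3LYP-D3(BJ)/def2-SVP; right-hand side less left-hand side, taken between the separate, relaxed molecules of the two sides: that is either member's reaction energy; reaction energies are ranked with their signs, the more negative being the lower, and not ranked at 1.0 kcal/mol or less apart; structures are not part of the comparison: reactants and products are the gas-phase ones in both media.

In the gas phase the reaction energy of the cyclobutyl member is -31.6 kcal/mol and that of the formyl member -25.8 kcal/mol; the cyclobutyl member's reaction energy is the lower of the two, by 5.8 kcal/mol.

In a conductor-like polarizable continuum model of toluene, -32.7 kcal/mol is computed as the reaction energy of the cyclobutyl member, -26.5 kcal/mol as that of the formyl member: the cyclobutyl member is lower in reaction energy by 6.2 kcal/mol.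

The difference, the formyl member's reaction energy less the cyclobutyl member's, is itself a reaction energy: that of a formal exchange, the formyl member's reaction run forwards and the cyclobutyl member's run backwards.

The step from the gas phase to the conductor-like model of toluene changes the reaction energy of the cyclobutyl member by -1.1 kcal/mol and that of the formyl member by -0.7 kcal/mol; the difference between the two changes by 0.4 kcal/mol, from +5.8 kcal/mol to +6.2 kcal/mol.

For 837 counted pairs from 758 reactions of the class, the median sizes are 0.5 kcal/mol for the shift of a reaction energy and 0.3 kcal/mol for the change of a difference; in eight pairs out of ten the change stays at 0.7 kcal/mol or less; ranking is possible in the gas phase for 574 pairs: in the conductor-like model of toluene the ranking comes out the same in 541, opposite in none, too close to call in 33; this pair was itself counted for the class.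

For one more pair from the class, no correction is applied: the difference in the gas phase is taken over in the conductor-like model of toluene, and eight times out of ten that misses by 0.7 kcal/mol or less; in 541 of the 574 ranked pairs the lower member stays the same; a difference changes by 0.3 kcal/mol in the median, a reaction energy on its own shifts by 0.5 kcal/mol: more, though not twice as much; what is measured is the change of medium, not the error of the continuum model.

In this pair the difference changes by 0.4 kcal/mol, within the rule's 0.7 kcal/mol; and the cyclobutyl member keeps the lower reaction energy from the gas phase to the conductor-like model of toluene.

How often such an estimate holds was counted on some computed cases of the class; for further cases it may hold less often.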